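What can I read off this step, where carbon dioxide meets vinylamine?

Start with the groups at the reacting atoms as drawn: `O=[C:7]=[O:4].C=[CH:1][NH2:2]>>C=[CH:1][O:4][C:7](=O)[NH2:2]`. Carbon dioxide, `O=[C:7]=[O:4]`, has C7 at its centre, with a double bond to O4 and a double bond to a second oxygen that carries no label. In vinylamine, `C=[CH:1][NH2:2]`, C1 bears one hydrogen, a double bond to a methylene end and a single bond to N2, and N2 is an amino nitrogen with two hydrogens. In this step a carbon-nitrogen bond forms, a carbon-oxygen bond forms, a carbon-nitrogen bond breaks and a carbon-oxygen double bond becomes a single bond; the steps of its class, steps that start from two molecules, taken from a public data set and computed anew, all share this pattern of bonds between the same elements. The class takes in which changing bonds share an atom and leaves out all else in a structure; in size the members go up to 10 non-hydrogen atoms.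

Each molecule brings one bond to the step: C7-O4 from carbon dioxide and N2-C1 from vinylamine. N2-C1 breaks, and the amino group is lost from the vinyl carbon C1. C7-N2 forms, with the amino nitrogen as the new partner of the central carbon. C1-O4 forms in the same step, with O4 as the new partner of C1. C7-O4 drops to a single bond. At the saddle point C1, N2, C7 and O4 form a ring of four atoms. The product, `C=[CH:1][O:4][C:7]([NH2:2])=O`, is vinyl carbamate: C7 now bears the amino group, a carbonyl oxygen and O4, and O4 joins C7 to the vinyl group at C1.

The two barriers told here count from the separated molecules; in this class two molecules meet at the saddle point; all at B3LYP-D3(BJ)/def2-SVP, geometries and harmonic frequencies too, as ideal gases at 298.15 K and 1 atm each. To the electronic barrier are added the changes in zero-point energy and thermal enthalpy and the entropy term, which is minus the temperature times the change in entropy. In free energy the barrier of this step reads 76.7 kcal/mol, in electronic energy 66.0 kcal/mol: they differ by the correction, +10.7 kcal/mol. Taken alone the entropy term amounts to +11.3 kcal/mol; joining two freely moving molecules into one unit at the saddle point trades translation and rotation for vibration. +14.0 kcal/mol is the median correction over 120 of the class's steps, and +11.8 kcal/mol to +15.4 kcal/mol holds four in five of them; the step told here lies under that range. A margin of 2.2 kcal/mol around the electronic barrier plus 14.0 kcal/mol took in at least four in five of these steps: keep it for a further step. Tried on this step: 66.0 kcal/mol and 14.0 kcal/mol add up to 80.0 kcal/mol; the calculation gives 76.7 kcal/mol: 3.3 kcal/mol off, outside the margin.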